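Which groups sit on or next to the reacting atoms of `CC(C)C/[N:5]=[CH:9]/[CH:1]=[C:7](C)[CH3:4]>>CC(C)C[NH:5]/[CH:9]=[CH:1]\[C:7](C)=[CH2:4]`? N5 carries an isobutyl group and a double bond to C9. C9 and C1 each bear one hydrogen, and C1 has a double bond to C7. C7 carries two methyl groups, and one of these, C4, holds H4. Across the N5-C9 double bond, the isobutyl group and C1 stand trans as drawn.

What kind of step is this?

As drawn, from left to right, this step is a [1,5] sigmatropic shift of hydrogen from a methyl group, cis to the imine carbon and facing the lone pair of nitrogen, to the nitrogen of a 1-azadiene, giving a dienamine.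

Which bonds change, and between which atoms? H4-C4 breaks and H4-N5 forms. C4-C7 rises to a double bond, C7-C1 drops to a single bond, C1-C9 rises to a double bond, and C9-N5 drops to a single bond.

What is new in the product, `[CH2:4]=[C:7](C)/[CH:1]=[CH:9]\[NH:5]CC(C)C`? N5 now bears the former H4 as well as the isobutyl group, C4 is a methylene end, and N5 and C7 stand cis across the C1-C9 double bond.

Geometries from B3LYP-D3(BJ)/def2-SVP; on them electronic energies in the gas phase, barriers from the reactant at its lowest located minimum. At M06-2X/def2-TZVP this step's barrier is 28.1 kcal/mol, at ωB97M-V/def2-TZVP 28.8 kcal/mol: a move by +0.7 kcal/mol. In its class the 193 steps computed alike have a median move of +0.5 kcal/mol; eight of ten moves range from +0.2 kcal/mol to +0.8 kcal/mol: this step lies inside that span. For a next step of this class computed alike, add the class's median to its barrier at M06-2X/def2-TZVP and allow 0.3 kcal/mol either way for the barrier at ωB97M-V/def2-TZVP: for eight of ten or more of the counted steps the allowance was enough. With nothing added this step's barriers at M06-2X/def2-TZVP and at ωB97M-V/def2-TZVP lie 0.7 kcal/mol apart; adding the median gives 28.6 kcal/mol and leaves 0.2 kcal/mol: within the allowance. The 193 steps counted include this step.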